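`CC(C)(C)[S@:6]([S:1][CH3:8])=[O:3]`

We start with a ring of five atoms: H8, C8, S1, S6 and O3. These are the reacting atoms, and we place them in the whole reaction: `CC(C)(C)[S@:6]([S:1][CH3:8])=[O:3]>>[CH2:8]=[S:1].CC(C)(C)[S:6][OH:3]`. On the left, a tert-butyl group and O3 stand on S6, and S6 is joined through S1 to the methyl carbon C8, which carries H8. Going round the ring, we can read off what must happen. H8 travels from C8 to O3, so the H8-O3 bond forms and H8-C8 breaks. S1-S6 breaks in the same step. C8-S1 rises to a double bond, and S6-O3 drops to a single bond. Two molecules leave the ring: the thiocarbonyl compound `C=S` and the sulfenic acid `CC(C)(C)SO`.

The step drawn here, read from left to right, is a syn elimination of a thiosulfinate over five centres, giving a thiocarbonyl compound and a sulfenic acid.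

We have three questions on the board. How high is the saddle point that connects these structures? What happens to that height as we go from one kind of energy to the next? And where does the step lead?

We need a convention before we answer. Unless something else is named, an energy here is an electronic energy at ωB97M-V/def2-TZVP on geometries from B3LYP-D3(BJ)/def2-SVP in the gas phase, and a barrier is counted from the reactant at its lowest located minimum.

For the saddle point of this ring, the calculation gives a 28.2 kcal/mol barrier in electronic energy above the reactant at its lowest located minimum at ωB97M-V/def2-TZVP//B3LYP-D3(BJ)/def2-SVP in the gas phase.

Now we take the kinds of energy in turn, one line on the board for each. With the zero-point energy included, we write a 25.0 kcal/mol barrier in electronic energy with zero-point energy above the reactant at its lowest located minimum at ωB97M-V/def2-TZVP//B3LYP-D3(BJ)/def2-SVP in the gas phase.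

The enthalpy of activation is the enthalpy of the transition state minus that of the reactant, which brings in the zero-point energy, the thermal energy of motion and the pressure-volume term.

For our ring, the climb comes out as a 24.5 kcal/mol barrier in enthalpy above the reactant at its lowest located minimum at ωB97M-V/def2-TZVP//B3LYP-D3(BJ)/def2-SVP in the gas phase.

The next line on the board carries a 25.3 kcal/mol barrier in free energy (harmonic, 1 atm) above the reactant at its lowest located minimum at ωB97M-V/def2-TZVP//B3LYP-D3(BJ)/def2-SVP in the gas phase.

We turn to the treatment of the low modes and write down a 25.3 kcal/mol barrier in free energy (low modes after Grimme, 1 atm) above the reactant at its lowest located minimum at ωB97M-V/def2-TZVP//B3LYP-D3(BJ)/def2-SVP in the gas phase.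

The standard state comes next, and the harmonic treatment there has a 25.3 kcal/mol barrier in free energy (harmonic, 1 M) above the reactant at its lowest located minimum at ωB97M-V/def2-TZVP//B3LYP-D3(BJ)/def2-SVP in the gas phase.

Beside it we put a 25.3 kcal/mol barrier in free energy (low modes after Grimme, 1 M) above the reactant at its lowest located minimum at ωB97M-V/def2-TZVP//B3LYP-D3(BJ)/def2-SVP in the gas phase.

That leaves the end of the path.

The step has a reaction energy in electronic energy between the minima at the two ends of the path at B3LYP-D3(BJ)/def2-SVP in the gas phase that comes to 14.5 kcal/mol.

It also has a reaction energy in electronic energy between the minima at the two ends of the path at ωB97M-V/def2-TZVP//B3LYP-D3(BJ)/def2-SVP in the gas phase that comes to 23.1 kcal/mol.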